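`Clc1ccc(/[CH:5]=[S+:1]/[O-:2])cc1.C[C:4]#[C:3]C(F)(F)F`

The bonds to be made are C5-C3 and O2-C4, and both form in this one step. C5-S1 drops to a single bond, and C3-C4 drops to a double bond.

The molecule that carries C5, S1 and O2 is `Clc1ccc(/[CH:5]=[S+:1]/[O-:2])cc1`. Its three reacting atoms lie in a chain, with C5 doubly bonded to S1 and S1 singly bonded to O2. S1 bears a formal positive charge and O2 a formal negative charge. C5 carries one hydrogen and a para-chlorophenyl group, and as drawn this aryl group stands trans to O2 across the double bond.

The partner is `C[C:4]#[C:3]C(F)(F)F`, a chain of four carbons with its triple bond in the middle, between C3 and C4. C3 carries the trifluoromethyl group and C4 the methyl group, and neither atom carries hydrogen.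

The product is `C[C:4]1=[C:3](C(F)(F)F)[C@@H:5](c2ccc(Cl)cc2)[S:1][O:2]1`. Its ring holds five atoms: one oxygen, one sulfur and three carbons. Going round it, the sequence runs O2, S1, C5, C3, C4 and back to O2. The drawn structure has no formal charges left on S1 or O2, and S1 now has single bonds to its two ring neighbours. C5 keeps its hydrogen and its para-chlorophenyl group and stands between S1 and C3 as a stereocentre, drawn with one configuration. The trifluoromethyl group stays on C3 and the methyl group on C4, and these two ring carbons share the double bond of the product. The methyl-bearing carbon is thus the ring carbon attached to oxygen, and the trifluoromethyl-bearing carbon is the one attached to the aryl-bearing carbon.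

As drawn, this reaction is a 1,3-dipolar cycloaddition of a sulfine (a thiocarbonyl oxide) to an alkyne; a card of that class is counted over 39 such reactions that we have computed ourselves, each with a path that joins its two ends; all of them pair a thiocarbonyl S-oxide with an internal alkyne, and vary in the group trans to the oxygen on the thiocarbonyl S-oxide's hydrogen-bearing carbon and in the group on the triple bond across from the methyl group; this reaction, of which the same holds, is not among them. At ωB97M-V/def2-TZVP//B3LYP-D3(BJ)/def2-SVP in the gas phase, all energies are electronic; a barrier counts from the separated molecules. Eight of ten barriers of the card lie between 17.9 kcal/mol and 24.1 kcal/mol; the median, 21.2 kcal/mol, is the estimate for this reaction. With each member left out in turn, the median of the others misses its barrier by 2.0 kcal/mol on the mean and comes within two kcal/mol for 49% of them. This reaction's calculated barrier is 14.4 kcal/mol. This barrier lies under the lower end of the span in which eight of ten of the card's barriers lie. The estimate came out 6.8 kcal/mol too high, a miss larger than the card's mean error of 2.0 kcal/mol. At the saddle point, for C5-C3 eight of ten of the card's reactions have 2.16 Å to 2.31 Å; their median, the estimate, is 2.28 Å, and the calculation gives 2.28 Å, 0.00 Å from it; for O2-C4 eight of ten of the card's reactions have 2.09 Å to 2.28 Å; their median, the estimate, is 2.20 Å, and the calculation gives 2.11 Å, 0.09 Å from it. C5-C3 is the longer of the two forming bonds in the card's estimate and in the calculation alike. As judged by how far its bonds have changed, the saddle point is early.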